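`Cl[C:4]#[N+:3][N-:8]c1ccccc1.Fc1ccccc1[C:1]#[CH:2]>>Fc1ccccc1-[c:1]1[n:8](-c2ccccc2)[n:3][c:4](Cl)[cH:2]1`

`Cl[C:4]#[N+:3][N-:8]c1ccccc1.COC(OC)[C:1]#[CH:2]>>COC(OC)[c:1]1[n:8](-c2ccccc2)[n:3][c:4](Cl)[cH:2]1`

The two reactions drawn here belong to one class: read from left to right, each is a 1,3-dipolar cycloaddition of a nitrile imine to an alkyne.

Both the 2-fluorophenyl member and the dimethoxymethyl member start from the same nitrile imine, `Cl[C:4]#[N+:3][N-:8]c1ccccc1`. Its reacting chain runs through three atoms: C4 carries a chlorine atom and is joined to N3 by a triple bond, N3 bears a formal positive charge, and N8 bears a formal negative charge and a phenyl ring. Each partner is a terminal alkyne, `Fc1ccccc1[C:1]#[CH:2]` in the 2-fluorophenyl member and `COC(OC)[C:1]#[CH:2]` in the dimethoxymethyl member. In both, C2 carries a hydrogen atom and is joined to C1 by a triple bond. Two bonds form in each reaction, C4-C2 and N8-C1, and none breaks. C4-N3 and C2-C1, drawn as triple bonds on the left, stand as ring bonds on the right.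

The one group that is changed sits on C1, an atom of the new bond N8-C1. In the 2-fluorophenyl member, C1 carries a benzene ring with a fluorine atom on the ring carbon next to the point of attachment. In the dimethoxymethyl member, C1 carries a carbon atom bearing one hydrogen atom and two methoxy groups. The products, `Fc1ccccc1-[c:1]1[n:8](-c2ccccc2)[n:3][c:4](Cl)[cH:2]1` and `COC(OC)[c:1]1[n:8](-c2ccccc2)[n:3][c:4](Cl)[cH:2]1`, are pyrazoles whose five-membered ring consists of C1, C2, C4, N3 and N8, with the changed group on C1, next to the phenyl-bearing N8, and the chlorine atom on C4.

No structure is optimised anew for either level: the geometries are those of B3LYP-D3(BJ)/def2-SVP; a gap is called only where it is larger than 1.0 kcal/mol; either member's barrier starts from the separated molecules; the barriers are told in electronic energy, in the gas phase. At M06-2X/def2-TZVP the barrier is 3.6 kcal/mol for the 2-fluorophenyl member and 4.8 kcal/mol for the dimethoxymethyl member: the 2-fluorophenyl member has the lower one, by 1.2 kcal/mol. The 2-fluorophenyl member's barrier stands at 2.0 kcal/mol and the dimethoxymethyl member's at 2.9 kcal/mol at ωB97M-V/def2-TZVP; at 0.9 kcal/mol apart the two are too close to call. From M06-2X/def2-TZVP to ωB97M-V/def2-TZVP the 2-fluorophenyl member's barrier moves by -1.6 kcal/mol and the dimethoxymethyl member's by -1.9 kcal/mol: the gap (the dimethoxymethyl member's barrier less the 2-fluorophenyl member's) goes from +1.2 kcal/mol to +0.9 kcal/mol and so moves by 0.3 kcal/mol. Taking the counted pairs of the class together, 97 pairs of 120 reactions, by size, the median move is 1.6 kcal/mol for a barrier and 0.2 kcal/mol for a gap, and eight gaps of ten move by 0.6 kcal/mol or less; among the 60 pairs with a called gap at M06-2X/def2-TZVP the order is the same at ωB97M-V/def2-TZVP for 56, the other way round for none and too close to call for 4; this pair is one of those counted. When a further pair of the class is taken up, the gap at M06-2X/def2-TZVP carries over to ωB97M-V/def2-TZVP as it is, within 0.6 kcal/mol in eight cases of ten; against a gap's 0.2 kcal/mol, a barrier's own median move is 1.6 kcal/mol: twice as much or more; what is counted is how the change of level carries through a pair, not the error of either level. With 0.3 kcal/mol, the move of this pair's gap lies within the 0.6 kcal/mol that eight of ten keep; the pair's order, called at M06-2X/def2-TZVP, comes too close to call at ωB97M-V/def2-TZVP.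

How often such an estimate holds was counted on some computed cases of the class; for further cases it may hold less often.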